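Student: When these two molecules meet, which one gives up electrons, and what does the meeting cost?

Tutor: Let us begin with the frontier orbitals of the two molecules, and for that you need the reaction in front of you: `COC(=O)C[C:2]#[N+:5][S-:7].FC(F)(F)[C:9]#[N:1]>>COC(=O)C[c:2]1[n:5][s:7][c:9](C(F)(F)F)[n:1]1`. As drawn, from left to right, this step is a 1,3-dipolar cycloaddition of a nitrile sulfide to a cyano group. Partner A is `COC(=O)C[C:2]#[N+:5][S-:7]`, which bears C2, N5 and S7, and partner B is `[N:1]#[C:9]C(F)(F)F`, which bears N1 and C9. The calculation shows the HOMO of partner A at -5.8 eV at B3LYP-D3(BJ)/def2-SVP and the LUMO of partner A at -0.6 eV at B3LYP-D3(BJ)/def2-SVP. Beside them stand the HOMO of partner B at -10.7 eV at B3LYP-D3(BJ)/def2-SVP and the LUMO of partner B at -0.9 eV at B3LYP-D3(BJ)/def2-SVP. Now pair each filled orbital with the empty orbital of the other molecule. Which pairing has the narrower gap? The gap from the HOMO of partner B to the LUMO of partner A at B3LYP-D3(BJ)/def2-SVP, 10.1 eV, is larger than the gap from the HOMO of partner A to the LUMO of partner B at B3LYP-D3(BJ)/def2-SVP, 4.9 eV.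

Next, the atoms as drawn. In partner A, a methylene carbon joins the ester group to C2, and C2 is triple-bonded to N5. N5 carries a formal positive charge and is joined to S7, which carries a formal negative charge. In partner B, the trifluoromethyl group stands on C9, and C9 is triple-bonded to N1. Two bonds have to form, C2-N1 and S7-C9, and no bond breaks as drawn. The product has a five-membered ring, with the ester side chain on one ring carbon and the trifluoromethyl group on the other. C2-N5 and N1-C9 are drawn as triple bonds in the partners and as ring bonds in the product.

How far apart are the atoms of the new bonds at the saddle point? The optimised structure has lengths of 2.21 Å for C2-N1 and 2.51 Å for S7-C9 at the transition state. The finished ring has a C2-N1 distance of 1.37 Å at the product end of the path and an S7-C9 distance of 1.74 Å. A word on the measure: charges are IAO charges and bond orders are Wiberg bond orders in the IAO basis, at B3LYP-D3(BJ)/def2-SVP. How far has each new bond come? The saddle point has C2-N1 with a bond order of 0.22 at the transition state and S7-C9 with a bond order of 0.29. C2-N1 has covered 17% of the way to its product bond order, and S7-C9 has covered 23% of the way to its product bond order. The two drawn triple bonds appear there as C2-N5 with a bond order of 2.29 and N1-C9 with a bond order of 2.60. Where does this point lie between the partners and the product? The two forming bonds have made 20% of their change in bond order on average at the transition state. The saddle point is early.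

Now your question on the electrons. Partner A has given up 0.19 e of charge at the transition state, and partner B has taken up 0.19 e of charge at the transition state.

And the cost? Unless something else is named, barriers are counted from the complex of the two partners and given in electronic energy, in the gas phase, at ωB97M-V/def2-TZVP//B3LYP-D3(BJ)/def2-SVP. Bending each partner into its saddle-point shape is the price to look at here: in the calculation, the electronic distortion energy of partner A at B3LYP-D3(BJ)/def2-SVP in the gas phase, 13.2 kcal/mol, is larger than that of partner B, 7.1 kcal/mol. The two bent molecules then meet with an electronic interaction energy of -22.7 kcal/mol between the two distorted partners at the transition state at B3LYP-D3(BJ)/def2-SVP in the gas phase. How high is the step itself? The calculation puts it at a barrier of 7.5 kcal/mol at ωB97M-V/def2-TZVP//B3LYP-D3(BJ)/def2-SVP in the gas phase, in electronic energy, above the complex of the two partners, and the path has a single stage. Where does it end? The path closes with a reaction energy of -59.9 kcal/mol at ωB97M-V/def2-TZVP//B3LYP-D3(BJ)/def2-SVP in the gas phase, in electronic energy, between the minima at the two ends of the path.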